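Start from the drawing and take nothing else on trust: `C[C:3](=[O:1])[O:6][CH2:4][CH2:8]c1cccc(C(F)(F)F)c1>>C[C:3]([OH:1])=[O:6].FC(F)(F)c1cccc([CH:8]=[CH2:4])c1`. C8 carries H8 and a benzene ring, and that ring bears a trifluoromethyl group. Next to C8 sits C4, a methylene carbon that holds O6. O6 leads on to C3, which bears O1 as its carbonyl oxygen and also a methyl group. The step drawn here, read from left to right, is an ester pyrolysis (syn elimination of an acid from a carboxylic or carbonic ester). Which bonds are drawn as changing? H8-O1 forms, while H8-C8 and C4-O6 break. At the transition state the reacting atoms form a ring of six atoms.

From the structures alone, what should this step cost? The forecaster reasoned that a strong carbon-hydrogen bond and a strong carbon-oxygen bond would both weaken with only partial new bonding to pay for it. The forecaster reasoned that the ring on C8 should lower the barrier. The forecaster argued that the trifluoromethyl group should blunt that benefit. The forecaster thought that H8-C8 and H8-O1 would change as a single hydrogen transfer. The transition state was expected to lie near the middle of the path. The forecaster expected a single stage with no intermediate.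

Now to the atoms themselves, one point at a time. The bond orders are of Wiberg's kind, in the IAO basis. Energies are given in electronic energy at B3LYP-D3(BJ)/def2-SVP in the gas phase and a barrier is counted from the minimum at the reactant end of the path, unless something else is named.

Take H8-O1, H8-C8 and C4-O6 on the climb: what do they measure there? 23% into the stretch of the path in which the bonds change, the electronic energy at B3LYP-D3(BJ)/def2-SVP in the gas phase stands at 26.4 kcal/mol above the minimum at the reactant end of the path; H8-O1 is 1.63 Å long (bond order 0.09), H8-C8 is 1.10 Å long (0.79), C4-O6 is 1.70 Å long (0.79).

Where does the transition state lie? The transition state comes at 49% of the stretch of the path in which the bonds change. The blind forecast that the transition state would be central holds: at the transition state the three forming and breaking bonds stand, on average, at 53% of their change in bond order; under 40% counts as early and over 60% as late, so it is central; the per cent of the stretch measures something else, the place on the way.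

How high must the atoms go to cross it? The calculation finds a 47.6 kcal/mol barrier at ωB97M-V/def2-TZVP//B3LYP-D3(BJ)/def2-SVP in the gas phase, in electronic energy, above the minimum at the reactant end of the path. Beside it stands a 43.3 kcal/mol barrier at B3LYP-D3(BJ)/def2-SVP in the gas phase, in electronic energy, above the minimum at the reactant end of the path. The blind forecast of 43.0 kcal/mol for the barrier in electronic energy above the minimum at the reactant end of the path at B3LYP-D3(BJ)/def2-SVP in the gas phase turned out 0.3 kcal/mol too low, which counts as a hit.

Do H8-O1 and C4-O6 really keep pace? Along the path H8-O1 and C4-O6 change together.

And what of the two bonds at H8, taken one by one? H8-C8 has made half of its change by 46% of the stretch of the path in which the bonds change, and H8-O1 has made half of its change by 48% of that stretch. The blind forecast that the two bonds would change together along the path is left without a verdict here.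

How many stages does the path take from the reactant end to the product end? The forecast that the path would run in one stage holds: the path runs in one stage.

What remains of H8-C8 and C4-O6 on the far side of the transition state? 94% into the stretch of the path in which the bonds change, the electronic energy at B3LYP-D3(BJ)/def2-SVP in the gas phase stands at 24.3 kcal/mol above the minimum at the reactant end of the path; H8-O1 is 0.98 Å long (bond order 0.77), H8-C8 is 1.91 Å long (0.05), C4-O6 is 2.20 Å long (0.09). From the point at 94% of that stretch the energy has 17.1 kcal/mol yet to fall to the minimum at the product end of the path. The step has a reaction energy of 7.2 kcal/mol at B3LYP-D3(BJ)/def2-SVP in the gas phase, in electronic energy, between the minima at the two ends of the path.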